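`[F:5][C:7][F:8].COc1ccc(C(C)(C)[C:2]#[CH:3])cc1`

Two fluorine atoms, F5 and F8, sit on C7 in the reaction as drawn: `[F:5][C:7][F:8].COc1ccc(C(C)(C)[C:2]#[CH:3])cc1>>COc1ccc(C(C)(C)[C:2]2=[CH:3][C@:7]2([F:5])[F:8])cc1`. They are the only substituents of C7, a carbon with two bonds and no hydrogen. The second molecule is a terminal alkyne. Its end carbon, C3, carries one hydrogen, and its inner carbon, C2, carries a quaternary carbon.

What does that quaternary carbon hold? It bears two methyl groups and a benzene ring, and a methoxy group stands on that ring, para to the point of attachment. C2 therefore has no hydrogen of its own, and the two alkyne carbons differ in what they carry: a hydrogen at C3, a fully substituted carbon at C2.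

The step drawn here, read from left to right, is an addition of a singlet carbene to an alkyne (a cyclopropene forms).

Which bonds change, and between which atoms? Two bonds form, C7-C3 and C7-C2, and C7 is the carbon they share. Each reaches one end of the alkyne. Between C3 and C2 the drawing has a triple bond in the alkyne and a double bond in the product.

What is new in the product? It holds a three-membered ring of carbon atoms with a double bond in it. C7 now bears F5, F8 and two ring bonds, C3 bears its hydrogen, and C2 bears the quaternary carbon.

In this class two molecules meet at the saddle point; its barriers here are measured from the separated molecules, at B3LYP-D3(BJ)/def2-SVP, gas phase, on that level's own geometries and harmonic frequencies.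

To the electronic barrier is added the change in zero-point energy, the energy that a molecule's vibrations keep even at absolute zero.

For this step the calculation gives 5.8 kcal/mol in electronic energy and 6.5 kcal/mol with zero-point energy: its correction is +0.7 kcal/mol.

Among 94 steps of this class the correction runs from +0.6 kcal/mol to +0.9 kcal/mol in four cases of five, with +0.8 kcal/mol as its median; the step told here lies inside that range.

For a further step of the class: its electronic barrier plus 0.8 kcal/mol, margin 0.2 kcal/mol: enough in at least four of five counted steps.

The rule's answer for this step is 6.6 kcal/mol, the calculated barrier 6.5 kcal/mol; they part by 0.1 kcal/mol: inside the margin.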